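The bonds to be made and broken are read from the labelled reaction, `C[c:8]1[n:5][n:2][cH:3][n:6][n:1]1.O=C[CH:4]=[CH2:10]>>C[C@:8]12[N:5]=[N:2][C@H:3]([N:6]=[N:1]1)[CH2:10][C@H:4]2C=O`. The step drawn here, read from left to right, is a Diels-Alder reaction of an azine with an alkene. C8-C4 and C3-C10 are the two new bonds on the product side, and no bond between the labelled atoms is gone. C8-C4 joins the ring carbon bearing the methyl group to the alkene carbon bearing the aldehyde group; C3-C10 joins the ring carbon bearing a hydrogen to the methylene end of the alkene. The azine, `C[c:8]1[n:5][n:2][cH:3][n:6][n:1]1`, is a tetrazine: a six-membered ring of four nitrogens and two carbons, with C8 and C3 opposite each other. The alkene, `O=C[CH:4]=[CH2:10]`, is acrolein, and C4 also carries one hydrogen. The right side is a single bicyclic molecule, `C[C@:8]12[N:5]=[N:2][C@H:3]([N:6]=[N:1]1)[CH2:10][C@H:4]2C=O`, with C8 and C3 as its bridgeheads, linked through three bridges of two atoms each: N5 and N2, N6 and N1, C4 and C10. C4-C10 drops to a single bond. C8-N1, C8-N5, N6-C3 and N2-C3 each drop to a single bond. N5-N2 rises to a double bond, as does N1-N6. Electronic energies in the gas phase are used throughout; one set of geometries, optimised at B3LYP-D3(BJ)/def2-SVP, serves both levels; by reaction energy is meant the difference between the separate, relaxed molecules of the two sides. For this step the calculation gives a reaction energy of -18.9 kcal/mol at B3LYP-D3(BJ)/def2-SVP and of -22.2 kcal/mol at ωB97M-V/def2-TZVP, a shift of -3.3 kcal/mol. In this class, with 586 steps counted, the same change of level shifts the reaction energy by -3.8 kcal/mol in the median, by -5.1 kcal/mol to -2.7 kcal/mol in eight of ten; among those counted, this step lies inside that span. Given a further step of the class, take 3.8 kcal/mol off the value at B3LYP-D3(BJ)/def2-SVP, and the result estimates its reaction energy at ωB97M-V/def2-TZVP, usually to within 1.3 kcal/mol, that span's farthest reach from its median; the margin tells how well the one level can stand in for the other in this class, not how accurate either is. Applied to this step, the rule turns -18.9 kcal/mol into -22.7 kcal/mol (less 3.8 kcal/mol), against -22.2 kcal/mol at ωB97M-V/def2-TZVP; 0.5 kcal/mol apart, inside the margin.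

How often such an estimate holds was counted on some computed cases of the class; for further cases it may hold less often.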